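The 3-furyl member is drawn as `CC[C:7](=[O:5])/[C:4](c1ccoc1)=[C:9](/C)[O:3][C:2](C)=O>>CC/[C:7]([O:5][C:2](C)=O)=[C:4](\c1ccoc1)[C:9](C)=[O:3]`, and the fluoro member as `CC[C:7](=[O:5])/[C:4](F)=[C:9](/C)[O:3][C:2](C)=O>>CC/[C:7]([O:5][C:2](C)=O)=[C:4](\F)[C:9](C)=[O:3]`.

As drawn, from left to right, either reaction is a 1,5-shift of an acyl group between the two oxygens of an enol ester of a 1,3-dicarbonyl compound.

Both members share one skeleton and one set of reacting atoms. Each reactant holds the open chain O5, C7, C4, C9, O3, which runs from a ketone oxygen to an ester oxygen. O5 is the carbonyl oxygen of a ketone whose carbon, C7, also carries an ethyl group. C7 is joined to C4, and C4 is double-bonded to C9. C9 carries a methyl group and O3, and O3 bears an acetyl group whose carbonyl carbon is C2. In both reactions O5-C2 forms and O3-C2 breaks. Within the chain, C7-C4 rises to a double bond, C4-C9 drops to a single bond, C9-O3 rises to a double bond and O5-C7 drops to a single bond. The one group that is changed stands on C4, the central atom of the chain. In the 3-furyl member it is a five-membered ring with one ring oxygen, joined to C4 through a ring carbon; in the fluoro member it is a single fluorine atom. C4 is bonded to neither O5 nor O3, and it is next to C7 and C9, the two carbons that bear those oxygens. Each product is again an enol ester, with the acetyl group on O5, and C9 with O3 is now the carbonyl of a methyl ketone.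

All barriers here come from one level, B3LYP-D3(BJ)/def2-SVP, in the gas phase; either member's barrier starts from the reactant at its lowest located minimum; which barrier is the lower is said only for gaps over 1.0 kcal/mol; one set of geometries, from B3LYP-D3(BJ)/def2-SVP, serves both kinds of energy, and the harmonic frequencies come from there too; 298.15 K and 1 atm, ideal gas, are the conditions of the free energies.

In electronic energy the calculation gives 12.2 kcal/mol for the 3-furyl member and 15.8 kcal/mol for the fluoro member: the two lie 3.6 kcal/mol apart, and the 3-furyl member has the lower barrier.

The barriers in free energy are 13.2 kcal/mol for the 3-furyl member and 16.0 kcal/mol for the fluoro member: the 3-furyl member has the lower barrier, by 2.8 kcal/mol.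

The barriers move by +1.0 kcal/mol for the 3-furyl member and by +0.2 kcal/mol for the fluoro member between electronic energy and free energy; taken as the fluoro member's barrier less the 3-furyl member's, the gap is +3.6 kcal/mol in electronic energy and +2.8 kcal/mol in free energy, a move of 0.8 kcal/mol.

For the 311 pairs counted in this class, which 235 reactions make up, a gap moves by 0.4 kcal/mol in the median where a barrier moves by 0.6 kcal/mol (sizes alone), and by 0.7 kcal/mol or less in eight pairs of ten; where the gap is called in electronic energy, in 175 pairs, the order holds in free energy in 148, turns in none and is too close to call in 27; this pair is one of those counted.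

Where a further pair of the class comes in, take the gap in electronic energy as the estimate of the gap in free energy, usually to within 0.7 kcal/mol; the barriers themselves move somewhat further: 0.6 kcal/mol in the median against 0.4 kcal/mol, less than twice as far; these numbers leave aside how near the harmonic treatment comes to the truth.

This pair's gap moves by 0.8 kcal/mol, beyond the allowance of 0.7 kcal/mol; the pair's order holds: the 3-furyl member has the lower barrier in electronic energy and in free energy.

How often such an estimate holds was counted on some computed cases of the class; for further cases it may hold less often.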